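The first thought of a forecaster with only the structures in hand would go to the ring that has to open. The step as drawn is `COC(=O)[C:3]1=[C:4](C=O)[CH2:9][C:1](=O)[O:5][CH2:7]1>>COC(=O)[C:3]([C:4](C=O)=[CH2:9])=[CH2:7].O=[C:1]=[O:5]`. As drawn, from left to right, this step is a retro-hetero-Diels-Alder loss of carbon dioxide from a 3,6-dihydro-2-pyranone to a diene. The ring holds six atoms: C1, O5, C7, C3, C4 and C9. C3 carries the ester group, C4 carries the aldehyde group, and these two carbons share the ring double bond. C1 is the carbonyl carbon of the ring, bonded to O5. Two ring bonds break, C9-C1 and C7-O5. Carbon dioxide leaves with C1 and O5, and a chain of four carbons remains, with C7 and C9 as its methylene ends. C9-C4 and C3-C7 rise to double bonds, O5-C1 rises to a double bond, and C4-C3 drops to a single bond.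

The forecaster pictured a cyclic six-electron transition state in which both ring bonds would stretch in a single event. It reasoned that the geometry of that transition state would be set by how far those two bonds had stretched. The aldehyde and the ester should withdraw electrons from the ring alkene, and that should disfavour cationic character at C7 and C4 during loosening of the carbon-oxygen bond. The forecaster expected the carbon-oxygen cleavage to lag for that reason. The same two groups should stabilise negative character at C9 and C3 as the carbon-carbon bond stretched. The forecaster concluded that the carbon-carbon bond would be the more advanced of the two. It argued that breaking two sigma bonds in one event would be intrinsically costly. It thought that the conjugated product would lower the barrier somewhat against a bare lactone. The forecaster concluded that the transition state would be central, since both bonds should be partly broken and the step should release energy.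

Now to the calculation, which locates a saddle point with a single imaginary frequency of 624i cm-1, and the path has a single stage. On the carbon side, the path runs from a C9-C1 distance of 1.52 Å at the reactant end of the path to a C9-C1 distance of 1.86 Å at the transition state. The forecast of 2.25 Å for C9-C1 came out 0.39 Å too long. The other breaking bond goes from a C7-O5 distance of 1.42 Å at the reactant end of the path to a C7-O5 distance of 2.11 Å at the transition state. The forecast of 2.05 Å for C7-O5 came out 0.06 Å too short, which counts as a hit.

By bond order is meant the Wiberg bond order in the IAO basis, by charge the IAO charge, at B3LYP-D3(BJ)/def2-SVP. With that settled, the ring at the saddle point has C9-C4 with a bond order of 1.35 at the transition state, C3-C7 with a bond order of 1.45 and O5-C1 with a bond order of 1.54. Between the two substituted carbons stands C4-C3 with a bond order of 1.29. The two breaking bonds come next, with C9-C1 with a bond order of 0.52 and C7-O5 with a bond order of 0.30. C9-C1 has covered 46% of the way to its product bond order, and C7-O5 has covered 68% of the way to its product bond order. The blind forecast that the carbon-carbon bond would be the more advanced of the two does not hold: the carbon-oxygen cleavage leads. Of the stretching of the two breaking bonds in the imaginary mode, C9-C1 makes up 70%. The two breaking bonds have made 57% of their change in bond order on average at the transition state, and the computed structure has a synchronicity of 0.81 at the transition state. The blind forecast that the transition state would be central holds: the saddle point is central.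

That leaves the energies, and energies are given in enthalpy at ωB97M-V/def2-TZVP//B3LYP-D3(BJ)/def2-SVP in the gas phase, unless something else is named, and a barrier is counted from the reactant at its lowest located minimum. Comparing the two ends of the step, the calculation has a reaction energy in enthalpy between the separate, relaxed molecules of the two sides at ωB97M-V/def2-TZVP//B3LYP-D3(BJ)/def2-SVP in the gas phase that comes to -1.8 kcal/mol. For the height of the saddle point, it arrives at a barrier of 46.3 kcal/mol in enthalpy above the reactant at its lowest located minimum at ωB97M-V/def2-TZVP//B3LYP-D3(BJ)/def2-SVP in the gas phase. The blind forecast of 38.0 kcal/mol for the barrier in enthalpy above the reactant at its lowest located minimum at ωB97M-V/def2-TZVP//B3LYP-D3(BJ)/def2-SVP in the gas phase came out 8.3 kcal/mol too low.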